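The bonds that have to be made in `Cl[C:9]#[N+:5][O-:4].CCO[C:1]1=[CH:3]C(=O)CCC1>>CCO[C@:1]12CCCC(=O)[C@H:3]1[C:9](Cl)=[N:5][O:4]2` are C9-C3 and O4-C1, and no pair of atoms bonded in the reactants ends up apart. One reactant, `[O-:4][N+:5]#[C:9]Cl`, is a nitrile oxide: a chain of three atoms, C9, N5 and O4, with chlorine on C9, a formal positive charge on N5 and a formal negative charge on O4. The other, `CCO[C:1]1=[CH:3]C(=O)CCC1`, is a six-membered carbocycle. In it, C1 carries the ethoxy group and is joined by a double bond to C3, which bears one hydrogen and stands next to the ring ketone; the other three ring positions are methylene groups.

Reading the two drawings side by side, the ends of the three-atom chain are what meet the ring alkene: C9 goes to C3, and O4 goes to C1. C9-N5 is drawn as a triple bond in the reactant and drops to a double bond in the product, while C3-C1 drops to a single bond. O4-N5 is drawn as a single bond on both sides of the arrow, and the product carries no formal charge on N5 or O4. The product, `CCO[C@:1]12CCCC(=O)[C@H:3]1[C:9](Cl)=[N:5][O:4]2`, is a fused bicycle: a five-membered ring of C1, C3, C9, N5 and O4 shares the C1-C3 edge with the six-membered carbocycle. Chlorine stays on C9, the ethoxy group stays on C1, and both C1 and C3 are stereocentres as drawn. At the saddle point between these structures, the reacting atoms C9, N5, O4, C1 and C3 form a ring of five atoms. How high is the climb to that saddle point?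

Energies are electronic, at B3LYP-D3(BJ)/def2-SVP; the barrier is counted from the complex of the two partners; each number in a solvent rests on single points at the gas-phase geometries and is set against the gas phase; 0.5 kcal/mol or less counts as about the same. The calculation gives this step a barrier of 8.9 kcal/mol in the gas phase. For acetonitrile, the conductor-like model raises the barrier by 0.4 kcal/mol; SMD lowers it by 0.2 kcal/mol: both count as about the same as in the gas phase. The ketone next to C3 is drawn with its carbon-oxygen double bond intact in reactant and product alike. For toluene, the conductor-like model raises the barrier by 0.2 kcal/mol; SMD raises it by 0.1 kcal/mol: both count as about the same as in the gas phase. Between the two solvents in the conductor-like model the barrier differs by 0.2 kcal/mol, which counts as about the same. Charges are IAO charges. The labelled atoms are C9, N5 and O4 of the nitrile oxide chain and C1 and C3 of the ring alkene, and at them C9-C3 and O4-C1 form, C9-N5 drops to a double bond and C3-C1 drops to a single bond. Signs aside, the labelled atoms bear 0.16 e less charge at the transition state than at the reactant end of the path. In every 100 steps computed alike whose labelled atoms bear over 0.10 e less charge, signs aside, at the transition state, acetonitrile in the conductor-like model lowers the barrier in 30, raises it in 35 and leaves it about the same in 35: this step belongs to the 35 with about the same barrier; in SMD acetonitrile leaves this step's barrier about the same.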